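What happens in `CN[NH:2]N.C#[C:7][CH2:9]C>>C[CH3:9].C#[C:7][N:2](N)NC`, and which bonds have to change?

Let us take it from the drawing. N2 carries H2, an amino group and a methylamino group. C7 is an alkyne carbon, and its neighbour C9 is a methylene carbon bearing a methyl group. Partner A is `CN[NH:2]N`, which bears N2 and H2, and partner B is `C#[C:7][CH2:9]C`, which bears C7 and C9. Compare the two sides: C9-H2 and C7-N2 form, while N2-H2 and C9-C7 break. So H2 moves from N2 to C9, and N2 takes the place of C9 on C7. The reacting atoms N2, H2, C9 and C7 form a ring of four atoms at the transition state.

To follow those bonds, by bond order is meant the Wiberg bond order in the IAO basis, by charge the IAO charge, at B3LYP-D3(BJ)/def2-SVP.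

The forecaster reasoned that the bond from the alkyne carbon to the methylene carbon should be strong and short. The forecaster thought that the orbitals could not all overlap well at once. Cutting that bond while H2 shuttles between heavy atoms was expected to be costly. The forecaster pictured C7-N2 as still long at the transition state with its bond order partly developed. C9-C7 should be stretched beyond its equilibrium value with much of its bond order already lost. The forecaster concluded that the cleavage of C9-C7 would be further along than the formation of C7-N2.

Now the saddle point itself. The optimised structure has 1.40 Å for C9-H2 and 1.46 Å for C7-N2 and 1.32 Å for N2-H2 and 1.93 Å for C9-C7 at the transition state. For the forming carbon-nitrogen bond, the forecast of 1.95 Å for C7-N2 came out 0.49 Å too long. The forecast of 2.05 Å for C9-C7 came out 0.12 Å too long, which counts as a hit.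

Where did the breaking bonds begin? The reactant end has N2-H2 measuring 1.02 Å at the reactant end of the path and C9-C7 measuring 1.46 Å.

How far has each heavy-atom bond come? C7-N2 stands at 80% of its change in bond order at the transition state, and C9-C7 stands at 56% of its change in bond order. The blind forecast that C9-C7 would be further along than C7-N2 at the transition state does not hold: at the transition state, C7-N2 is further along than C9-C7.

And the two bonds to the travelling hydrogen? N2-H2 stands at 58% of its change in bond order at the transition state, while C9-H2 stands at 34% of its change in bond order. The four forming and breaking bonds have made 57% of their change in bond order on average, and the saddle point is central.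

Which partner gives electrons on the way there? Partner A has given up 0.38 e of charge at the transition state, and partner B has taken up 0.38 e of charge at the transition state. The frontier orbitals offer a comparison of their own: the gap from the HOMO of partner A to the LUMO of partner B at B3LYP-D3(BJ)/def2-SVP, 7.2 eV, is smaller than the gap from the HOMO of partner B to the LUMO of partner A at B3LYP-D3(BJ)/def2-SVP, 8.5 eV.

Now the height of the step. For the energies, unless something else is named, an energy here is an electronic energy at ωB97M-V/def2-TZVP on geometries from B3LYP-D3(BJ)/def2-SVP in the gas phase, and a barrier is counted from the separated molecules. The calculation gives a 95.8 kcal/mol barrier in electronic energy above the separated molecules at ωB97M-V/def2-TZVP//B3LYP-D3(BJ)/def2-SVP in the gas phase. The blind forecast of 78.0 kcal/mol for the barrier in electronic energy above the separated molecules at ωB97M-V/def2-TZVP//B3LYP-D3(BJ)/def2-SVP in the gas phase came out 17.8 kcal/mol too low.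

What does it cost to bend each partner into shape? The electronic distortion energy of partner B at B3LYP-D3(BJ)/def2-SVP in the gas phase, 77.8 kcal/mol, is larger than that of partner A, 34.8 kcal/mol. Against that stands an electronic interaction energy of -23.8 kcal/mol between the two distorted partners at the transition state at B3LYP-D3(BJ)/def2-SVP in the gas phase.

Where does the step end? It closes with an 8.3 kcal/mol reaction energy in electronic energy between the separate, relaxed molecules of the two sides at ωB97M-V/def2-TZVP//B3LYP-D3(BJ)/def2-SVP in the gas phase.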